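In `C[BH-:8](C)[O+:7]=[CH:9]CC1OCCO1>>C[B:8](C)[O:7][CH2:9]CC1OCCO1`, H8-C9 forms and B8-H8 breaks. H8 passes from boron to carbon. The starting material is one species in which a boron centre and an aldehyde oxygen are joined. B8 is bonded to O7 and also carries two methyl groups and H8, four bonds in all, and the drawing gives it a negative formal charge. O7 carries the positive formal charge and is double-bonded to C9. C9 bears one hydrogen of its own and a methylene group. That methylene group is bonded to a carbon in a ring. The ring has five atoms, three carbons and two oxygens, and the carbon that carries the methylene group sits between the two oxygens. In this step C9-O7 drops to a single bond. What is new in the product is that C9 bears two hydrogens, one of them the former H8, while B8 has three bonds and the molecule carries no formal charges.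

44 reactions that we have computed ourselves make up a card (a summary in numbers, counted over reactions of one class) of this reaction's class: each is, as drawn, a hydride shift from boron to carbon in the Lewis adduct of a borane and a carbonyl compound; these reactions all start from the adduct of an aldehyde whose formyl group stands on a CH2 group, and borane or dimethylborane, and have their barrier counted from that adduct, not from the free reactants. At ωB97M-V/def2-TZVP//B3LYP-D3(BJ)/def2-SVP in the gas phase, all energies are electronic; a barrier counts from the minimum at the reactant end of the path. The barriers on the card centre on a median of 12.6 kcal/mol and, for eight of ten, stay between 9.7 kcal/mol and 14.0 kcal/mol. On its own members, one left out at a time, the card's estimate errs by 1.6 kcal/mol on the mean and stays within two kcal/mol for 73% of them. For this reaction, left out of the count, the card says 12.6 kcal/mol. For this reaction the calculation gives a barrier of 10.8 kcal/mol. This barrier lies inside the span in which eight of ten of the card's barriers lie. By 1.8 kcal/mol the estimate is too high: a miss about as large as the card's mean error, 1.6 kcal/mol. At the saddle point, for H8-C9 the card's middle eight tenths run from 1.92 Å to 2.12 Å, the card's estimate is 2.05 Å, the calculated length 1.94 Å; for B8-H8 the card's middle eight tenths run from 1.24 Å to 1.26 Å, the card's estimate is 1.25 Å, the calculated length 1.26 Å.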